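Question: for the addition given as `COC(=O)[C:7](C)=[N+:5]=[N-:9].[CH2:2]=[CH2:4]>>COC(=O)[C@:7]1(C)[N:5]=[N:9][CH2:4][CH2:2]1`, how high is the barrier, how long are the two forming bonds at the saddle point, and where on the path does that saddle point lie?

The forecaster could see the drawn structures, the list of bonds that change, the method and the medium; it could see no number from the calculation. The drawn structures say this much. Partner A is `COC(=O)[C:7](C)=[N+:5]=[N-:9]`, which bears N5, C7 and N9, and partner B is `[CH2:2]=[CH2:4]`, which bears C2 and C4. C7 carries a methyl group and a methyl ester group as well as the diazo nitrogen N5, and N9 is the outer nitrogen. C7-C2 forms and N9-C4 forms, so a ring of five atoms closes, and C2-C4 and N5-C7 each drop to a single bond.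

On the barrier, the forecaster reasoned that the ester group would draw electron density out of the diazo unit and make C7 a weaker nucleophile. It reasoned that the plain alkene would offer nothing to compensate, so that the frontier orbital gaps should be wide in both directions. The forecaster thought that the two substituents on C7 would hamper the approach, and that joining two molecules into one ring should cost entropy. From these points it expected a high free-energy barrier.

On the lengths, the forecaster argued that the carbon end of the diazo unit should remain the more nucleophilic terminus, so that C7-C2 would be the more developed bond. It expected N9-C4 to be the longer contact, since the nitrogen end was thought to be the less polarizable one.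

On the position, the forecaster judged that both new bonds would still be long while the ring should be about midway in its assembly, and it guessed a central transition state.

Now the calculation, beginning with geometry. At the saddle point the reacting atoms form a ring of five atoms, with the ester carbonyl group s-trans to the reacting N5-C7 double bond. The optimised structure has C7-C2 measuring 2.22 Å at the transition state, against C7-C2 measuring 1.54 Å at the product end of the path. The blind forecast of 2.25 Å for C7-C2 at the transition state came out 0.03 Å too long, which counts as a hit. The other contact appears as N9-C4 measuring 2.19 Å, to be set beside N9-C4 measuring 1.48 Å at the product end of the path. For this nitrogen-carbon distance, the blind forecast of 2.45 Å for N9-C4 at the transition state came out 0.26 Å too long.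

How far have the bonds come? A convention is needed here: bond orders are Wiberg bond orders in the IAO basis and charges are IAO charges, at B3LYP-D3(BJ)/def2-SVP. In these terms, the bond order of C7-C2 at the transition state, 0.36, and that of N9-C4, 0.35, are about the same. Within the partners the calculation finds C2-C4 with a bond order of 1.58 at the transition state and N5-N9 with a bond order of 2.27. As a measure of progress, the two forming bonds have made 36% of their change in bond order on average. On the place of the saddle point along the path, the blind forecast that the transition state would be central does not hold: this is an early transition state.

What do the frontier orbitals look like? Computed for the two partners, the gap from the HOMO of partner B to the LUMO of partner A at B3LYP-D3(BJ)/def2-SVP, 5.7 eV, is smaller than the gap from the HOMO of partner A to the LUMO of partner B at B3LYP-D3(BJ)/def2-SVP, 6.5 eV. The flow of charge between them is also available: partner A has given up 0.04 e of charge at the transition state.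

Last, the energies, with their convention stated once: unless something else is named, an energy here is a free energy (low modes after Grimme, 1 M) at ωB97M-V/def2-TZVP on geometries from B3LYP-D3(BJ)/def2-SVP in the gas phase, and a barrier is counted from the separated molecules. Splitting the electronic barrier into parts, the electronic distortion energy of partner B at B3LYP-D3(BJ)/def2-SVP in the gas phase, 6.5 kcal/mol, is smaller than that of partner A, 22.5 kcal/mol. Against these costs stands an electronic interaction energy of -15.8 kcal/mol between the two distorted partners at the transition state at B3LYP-D3(BJ)/def2-SVP in the gas phase. The result of that analysis is a barrier of 13.1 kcal/mol in electronic energy above the separated molecules at B3LYP-D3(BJ)/def2-SVP in the gas phase. The ring closure comes with a -19.6 kcal/mol reaction energy in free energy (low modes after Grimme, 1 M) between the separate, relaxed molecules of the two sides at ωB97M-V/def2-TZVP//B3LYP-D3(BJ)/def2-SVP in the gas phase. The answer to the question of height is a barrier of 28.1 kcal/mol in free energy (low modes after Grimme, 1 M) above the separated molecules at ωB97M-V/def2-TZVP//B3LYP-D3(BJ)/def2-SVP in the gas phase. The blind forecast of 39.0 kcal/mol for the barrier in free energy (low modes after Grimme, 1 M) above the separated molecules at ωB97M-V/def2-TZVP//B3LYP-D3(BJ)/def2-SVP in the gas phase came out 10.9 kcal/mol too high.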